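The trifluoromethyl member: `C[C@@H:3]1[CH:8]=[C:2](C(F)(F)F)[CH2:1][C:9]1=[O:5]>>C/[CH:3]=[CH:8]/[C:2](C(F)(F)F)=[CH2:1].[C-:9]#[O+:5]`

The tert-butyl member: `CC(C)(C)[C:2]1=[CH:8][C@@H:3](C)[C:9](=[O:5])[CH2:1]1>>CC(C)(C)[C:2](/[CH:8]=[CH:3]/C)=[CH2:1].[C-:9]#[O+:5]`

Taken from left to right as drawn, each of the two reactions is a cheletropic loss of carbon monoxide from a cyclic ketone to a diene.

In both reactions the left-hand side is one molecule, a five-membered ring of C1, C2, C8, C3 and C9, and the right-hand side is two molecules. In the ring, C9 is the ketone carbon, double-bonded to O5 and joined to C1 and C3. C3 bears a methyl group, C1 is a methylene carbon, and C2 and C8 share the ring's double bond. The right-hand side holds an open-chain diene, a chain of C3, C8, C2 and C1 with the methyl group on C3, and carbon monoxide, made up of C9 and O5. The bonds C3-C9 and C1-C9 are gone. C3-C8 and C2-C1 rise to double bonds, C8-C2 drops to a single bond, and C9-O5 rises to a triple bond. The one group that is changed stands on C2 on each side: a trifluoromethyl group in the trifluoromethyl member, a tert-butyl group in the tert-butyl member. C2 is itself an atom whose bonds change, through C8-C2 and C2-C1, and it stands next to C1, one end of a broken bond.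

What is compared throughout is the reaction energy at B3LYP-D3(BJ)/def2-SVP in the gas phase; structures are not part of the comparison: reactants and products are those of B3LYP-D3(BJ)/def2-SVP, and so are the harmonic frequencies; lower means more negative or less positive, and a lower member is named only where the two differ by more than 1.0 kcal/mol; a reaction energy is, for both members, the difference between the separate, relaxed molecules of the two sides, left-hand side subtracted from right-hand side; zero-point correction means adding, for each molecule, the energy that its harmonic vibrations keep at absolute zero.

Taken in electronic energy, the reaction energy is 28.5 kcal/mol in the trifluoromethyl member's case and 32.3 kcal/mol in the tert-butyl member's; the trifluoromethyl member's reaction energy is the lower of the two, by 3.8 kcal/mol.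

The trifluoromethyl member's reaction energy in the zero-point-corrected energy amounts to 24.4 kcal/mol, the tert-butyl member's to 28.0 kcal/mol: the trifluoromethyl member is lower in reaction energy by 3.6 kcal/mol.

Run the tert-butyl member's reaction forwards and the trifluoromethyl member's backwards, on paper: the energy of that exchange is the tert-butyl member's reaction energy less the trifluoromethyl member's.

On going from electronic energy to the zero-point-corrected energy the reaction energy of the trifluoromethyl member shifts by -4.1 kcal/mol, the one of the tert-butyl member by -4.3 kcal/mol; the difference was +3.8 kcal/mol and becomes +3.6 kcal/mol: a change of 0.2 kcal/mol.

Within the class (320 counted pairs from 264 reactions), a reaction energy shifts by 4.1 kcal/mol in the median, a difference by 0.1 kcal/mol (sizes only); eight in ten differences change by 0.3 kcal/mol at most; 192 pairs can be ranked in electronic energy, and in the zero-point-corrected energy the ranking is unchanged in 178, reversed in none and lost, as too close, in 14; this pair was itself counted for the class.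

On a further pair from this class, carry the difference in electronic energy over unchanged; eight times out of ten the difference in the zero-point-corrected energy lies within 0.3 kcal/mol of that; in 178 of the 192 ranked pairs the lower member stays the same; a difference changes by 0.1 kcal/mol in the median, a reaction energy on its own shifts by 4.1 kcal/mol: at least twice as much; the counts compare one setting with the other and give no verdict on the harmonic treatment.

In this pair the difference changes by 0.2 kcal/mol, within the rule's 0.3 kcal/mol; in electronic energy as in the zero-point-corrected energy, the lower reaction energy belongs to the trifluoromethyl member.

How often such an estimate holds was counted on some computed cases of the class; for further cases it may hold less often.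

On the same geometries the more reliable ωB97M-V/def2-TZVP gives electronic reaction energies of +24.2 kcal/mol for the trifluoromethyl member and +27.2 kcal/mol for the tert-butyl member.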